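Take the step first and read its bonds. `Cc1ccc(C[C:1]([C@@H]2Cc3cncn3C(=S)N2)=[O:5])cc1.[IrH+:6]<-1<-2<-3<-4<-5(<-[cH]6[cH]1[cH-]4[cH]3[cH]26)[N:7](S(c1ccc(cc1)C)(=O)=O)CC[NH2:3]5>>Cc1ccc(C[C@H:1]([C@@H]2Cc3cncn3C(=S)N2)[OH:5])cc1.[Ir+:6]1<-2<-3<-4<-5(<-[cH]6[cH]2[cH]5[cH]3[cH-]46)[N:7](S(=O)(c2ccc(cc2)C)=O)CC[NH:3]1`. As the drawing has it, C1-H6 and O5-H3 form, and Ir6-H6 and N3-H3 break. What happens here is the reduction of a carbonyl group by an iridium hydride and the amine bound beside it. What sits on the metal? The ligands of Ir6 at the start include cyclopentadienyl and a tosylated ethylenediamine. Both energies and geometries were obtained with a neural network potential, OrbMol v2. Now read the labels around the metal. N3 and N7 both belong to the diamine and close a chelate ring with Ir6. N7 carries the tosyl group, N3 carries H3, and Ir6 carries H6. Keep your eye on H6 and H3, the atoms that travel.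

Now turn to the partner. It is a ketone, with C1-O5 as its carbonyl group. On one side of C1 you find a benzyl group with a methyl on its aromatic ring, and on the other a ring carbon of a fused imidazole system that also holds a thiocarbonyl group. After the step this ketone is a secondary alcohol.

What charge does the whole carry? The whole is neutral, as the charges drawn on the metal and on its ring cancel. Do the partners drift apart? The two molecules lie together as one complex at the start and at the end.

Now for the shape, point by point. How far has H6 travelled? Ir6-H6 goes from 1.59 Å before the step to 2.07 Å at the transition state, and C1-H6 is 1.24 Å at the transition state and 1.10 Å after the step. At the saddle point the angle Ir6-H6-C1 comes to 150°. And what about H3? N3-H3 passes from 1.02 Å before the step to 1.10 Å at the saddle point. The angle N3-H3-O5 is 166° at the transition state. No length is given for O5-H3 in the transition structure, where the method is less sure. After the step O5-H3 reads 0.98 Å. How would you sum up the saddle point? At the transition state the hydride lies nearer to carbon than to the metal but still bridges both, and the proton is on the move. What happens to the carbonyl group? O5-C1 moves from 1.21 Å before the step to 1.31 Å in the transition state and to 1.41 Å after the step. And the nitrogens on the metal? Ir6-N3 measures 2.10 Å at the transition state, against 2.15 Å before the step and 1.96 Å after the step, and Ir6-N7 is 2.06 Å at the saddle point, against 2.09 Å before the step and 2.01 Å after the step.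

OrbMol v2 aims to copy ωB97M-V/def2-TZVPD, and a small network trained at that level on like steps corrected the electronic energies. What do the energies say? Gas-phase electronic energy is meant, measured from the starting minimum. This step carries a 21.6 kcal/mol barrier. One conformer and arrangement of the partners was followed, and a lower one may exist. And where does the step end up? End minus start is 0.6 kcal/mol, too little to call one the lower. Zero-point energy is not part of the electronic energies, while a hydrogen moves in this step.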